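Read from the drawn structures, the reactant `C=[CH:6][O:7]/[C:8](N)=[C:1](\C)N` is built around the C1-C8 double bond. C8 bears an amino group and the oxygen O7. C1 bears a methyl group and a second amino group. O7 in turn holds a vinyl group through the carbon C6. In the product `C=[CH:6][C@:1](C)(N)[C:8](N)=[O:7]` that vinyl group sits on C1, which now has four different substituents, and C8 is the carbon of an amide group.

Setting the two drawings side by side gives the list of changes. C6-O7 breaks. C1-C6 forms. C1-C8 drops to a single bond, and C8-O7 rises to a double bond. The four atoms C1, C8, O7 and C6 make up a ring of four at the saddle point, so the vinyl carbon is held between the oxygen and the carbon at two ends of a three-atom unit.

What would one expect of such a step from the structures alone? The forecaster reasoned that a shift through a ring of four atoms should be costly in itself. It thought that the two amino groups would make C1 push electron density toward the new carbon-carbon bond and help to expel the oxygen. The forecaster judged that the amide product would be very stable, so that the barrier should come down somewhat from that of an unassisted shift. It also expected the methyl and amino groups on C1 to work against the step. For the geometry the forecaster pictured both partial bonds as long. It reasoned that the oxygen would release the migrating carbon more readily than C1 would complete its own bond, so that the breaking bond should be the more advanced of the two.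

The geometry of the saddle point comes next. The calculation gives lengths of 1.67 Å for C6-O7 and 2.04 Å for C1-C6 at the transition state. On the breaking bond: the forecast of 2.00 Å for C6-O7 is 0.33 Å longer than the calculated value. On the forming bond: the forecast of 2.10 Å for C1-C6 is 0.06 Å longer than the calculated value and counts as a hit.

Lengths of unlike bonds are awkward to set against each other, and bond orders offer a common scale; by bond order is meant the Wiberg bond order in the IAO basis, by charge the IAO charge, at B3LYP-D3(BJ)/def2-SVP on the data set's geometries. On that scale the calculation gives a C6-O7 bond order of 0.61 at the transition state and a C1-C6 bond order of 0.45. Expressed as shares of the change between reactant and product: C6-O7 has made 40% of its change in bond order, and C1-C6 has made 45% of its change in bond order. On these two bonds: the blind forecast that C6-O7 would be further along than C1-C6 at the transition state stays open: the calculation does not settle it. The two bonds of the backbone take part as well, the calculation giving a C1-C8 bond order of 1.14 at the transition state and a C8-O7 bond order of 1.29. On where the saddle point stands between the two sides: the two forming and breaking bonds have made 42% of their change in bond order on average, and the transition state is central.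

Does the migrating carbon carry a marked charge in this arrangement? The calculation gives 0.03 e on C6 at the transition state, -0.03 e on C1 and -0.38 e on O7.

The energies need a convention: unless something else is named, an energy here is an electronic energy at B3LYP-D3/TZVP in the gas phase, and a barrier is counted from the reactant as the data set optimised it on its own. The saddle point and the energies, at B3LYP-D3/TZVP, come from the RGD1 data set, which assigned the saddle point to this reaction with a trained classifier and reports no path followed from it at a DFT level; ours, on the data set's geometries, are the bond orders and charges, at B3LYP-D3(BJ)/def2-SVP. The data set lists this step in the opposite direction: the side told here as the reactant is the one that it lists as the product, and the barrier told here is counted from the data set's own energies of the saddle point and of that side.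

How high, then, is the climb to the four-membered arrangement? The calculation gives a barrier of 50.3 kcal/mol in electronic energy at B3LYP-D3/TZVP in the gas phase (above the reactant as the data set optimised it on its own). On the barrier: the blind forecast of 40.0 kcal/mol for the barrier in electronic energy at B3LYP-D3/TZVP in the gas phase (above the reactant as the data set optimised it on its own) lies 10.3 kcal/mol under the calculated value.

How do the two sides compare? For the rearrangement of the vinyl ether into the amide the calculation gives a reaction energy of -31.4 kcal/mol in electronic energy at B3LYP-D3/TZVP in the gas phase (between the molecules of the two sides, each as the data set optimised it on its own). For the way back, from the amide to the saddle point, the calculation gives a reverse barrier in electronic energy at B3LYP-D3/TZVP in the gas phase (above the product as the data set optimised it on its own) that comes to 81.7 kcal/mol.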